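When the formyl carbon of `C/[CH:1]=[C:4](\C)[NH:9][CH:2]=[O:5]` bonds to the alkene, does it go to C4 or to C1, and how high is the barrier for each choice? The molecule has a nitrogen carrying a formyl group, and the same nitrogen stands on C4 of the carbon-carbon double bond. C4 also bears a methyl group, and so does C1, the other end of that double bond. Two rival paths start from this one structure, and each is easiest to read with its own labels: `C/[CH:1]=[C:4](\C)N[CH:2]=[O:5]` for the first, `C/[CH:1]=[C:4](\C)[NH:9][CH:2]=O` for the second.

Path 1 is `C/[CH:1]=[C:4](\C)N[CH:2]=[O:5]>>C[CH:1]1[O:5][CH:2]2N[C:4]21C`. Here two bonds form, C4-C2 and C1-O5, while C4-C1 drops to a single bond and C2-O5 drops to a single bond. Its product has a four-membered ring of C1, O5, C2 and C4, and a three-membered ring of C2, C4 and the nitrogen; the two rings share the C4-C2 bond. Path 2 is `C/[CH:1]=[C:4](\C)[NH:9][CH:2]=O>>[H]/[N:9]=[C:4](/C)[CH:1](C)[CH:2]=O`. Here C2-C1 forms, N9-C2 breaks, N9-C4 rises to a double bond and C4-C1 drops to a single bond. The formyl group has moved from the nitrogen to C1, and its carbon-oxygen double bond stays in place.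

In both paths the reacting atoms form a ring of four atoms at the transition state: C1, C4, C2 and O5 on path 1; C1, C4, N9 and C2 on path 2. Three things have to be known. How far have the bonds come at each saddle point? How high does each saddle point stand? And what sets the two apart?

Measuring bond change needs a convention: charges are IAO charges and bond orders are Wiberg bond orders in the IAO basis, at B3LYP-D3(BJ)/def2-SVP. Start with path 1. In the calculation, the two forming bonds have made 51% of their change in bond order on average at the transition state of path 1. Which of its two new bonds has come further? Here at the transition state of path 1, C1-O5 is less advanced than C4-C2. Path 2 poses the same question for one bond being made and one being lost. On this route, the two forming and breaking bonds have made 51% of their change in bond order on average at the transition state of path 2. Which of that pair has come further? Here at the transition state of path 2, C2-C1 is less advanced than N9-C2. And where along the path do these saddle points stand? The transition state is central in both paths.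

Now the heights of the two saddle points. Unless something else is named, an energy here is an electronic energy at ωB97M-V/def2-TZVP on geometries from B3LYP-D3(BJ)/def2-SVP in the gas phase, and a barrier is counted from the minimum at the reactant end of the path. From path 1 to path 2 the barrier in electronic energy above the minimum at the reactant end of the path at ωB97M-V/def2-TZVP//B3LYP-D3(BJ)/def2-SVP in the gas phase goes down by 20.6 kcal/mol, from 87.2 kcal/mol to 66.6 kcal/mol. On these numbers, path 2 is favoured over path 1, of the paths computed.

What differs between the two transition states? One question is how evenly the bond changes run: the synchronicity at the transition state of path 2, 0.69, is smaller than that at the transition state of path 1, 0.76. Another is the charge on C1, the atom that meets oxygen on one path and the formyl carbon on the other. The calculation has C1 with a charge of 0.09 e at the transition state of path 1, beside C1 with a charge of -0.19 e at the transition state of path 2. And the formyl carbon itself? The optimised structures have C2 with a charge of 0.29 e at the transition state of path 1 and C2 with a charge of 0.28 e at the transition state of path 2.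

What of the two products? The reaction energy in electronic energy between the minima at the two ends of the path at ωB97M-V/def2-TZVP//B3LYP-D3(BJ)/def2-SVP in the gas phase on path 1, 45.1 kcal/mol, is higher than that on path 2, 8.7 kcal/mol.

One check remains: how far does the gap between the barriers hang on the method? Path 1 has a barrier of 91.9 kcal/mol in electronic energy above the minimum at the reactant end of the path at B3LYP-D3(BJ)/def2-SVP in the gas phase on path 1. Path 2 has a barrier of 69.6 kcal/mol in electronic energy above the minimum at the reactant end of the path at B3LYP-D3(BJ)/def2-SVP in the gas phase on path 2.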